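Start with the drawing. I write it out: `CCOC(=O)[C:3]1([C:1](=[O:6])[N-:9][O:5][C:8](C)=O)CCC1>>CCOC(=O)[C:3]1([N:9]=[C:1]=[O:6])CCC1.C[C:8](=O)[O-:5]`

The reactant holds a four-membered carbon ring. C3 is a member of that ring, and it carries an ethyl ester group as well as C1. C1 is a carbonyl carbon, double-bonded to O6 and single-bonded to N9. N9 bears the formal negative charge and has O5 as its other neighbour. O5 is tied to C8, the carbon of an acetyl group.

Now the right-hand side. N9 sits on C3, and C1 stands between N9 and O6. O5 has gone off with C8 as a carboxylate ion.

The step drawn here, read from left to right, is a Lossen rearrangement of an O-acyl hydroxamate anion to an isocyanate and a carboxylate ion.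

I commit to the bond list. C3-N9 forms. C3-C1 breaks. N9-O5 breaks. C1-N9 rises to a double bond. Three bonds are drawn as made or lost, and that leaves me with questions. Do they change in a single passage, or does something sit between the two ends? Which bond moves first? How far has each one come at the saddle point?

The path runs in one stage. That settles the first question.

Next, the sequence. Along the path N9-O5 changes before C3-N9.

Now the geometry. The two bonds that break begin with C3-C1 at 1.55 Å at the reactant end of the path and N9-O5 at 1.45 Å. The optimised saddle point has lengths of 2.11 Å for C3-N9 and 1.82 Å for C3-C1 and 2.14 Å for N9-O5 at the transition state.

I want progress as well as distance. Bond orders are Wiberg bond orders in the IAO basis and charges are IAO charges, at B3LYP-D3(BJ)/ma-def2-SVP (with p functions on hydrogen). N9-O5 has made 71% of its change in bond order at the transition state. C3-C1 has made 48% of its change in bond order. C3-N9 has made 25% of its change in bond order. Of the two breaking bonds, the bond order of N9-O5 at the transition state, 0.26, is smaller than that of C3-C1, 0.48.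

Which end of N9-O5 takes up the electrons? For the oxygen I find O5 with a charge of -0.28 e at the reactant end of the path and O5 with a charge of -0.58 e at the transition state. The nitrogen shows N9 with a charge of -0.40 e at the reactant end of the path and N9 with a charge of -0.30 e at the transition state.

Where does this point lie between reactant and product? On average the three forming and breaking bonds stand at 48% of their change in bond order, and the saddle point is central.

Only now do I turn to energy. What follows is electronic energy at ωB97M-V/def2-TZVP on geometries from B3LYP-D3(BJ)/ma-def2-SVP (with p functions on hydrogen) in a conductor-like polarizable continuum model of water, with each barrier counted from the reactant at its lowest located minimum, wherever nothing else is named; the geometries were optimised in that medium too.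

How high is the climb? The calculation gives the step a barrier that comes to 32.6 kcal/mol above the reactant at its lowest located minimum, in electronic energy at ωB97M-V/def2-TZVP//B3LYP-D3(BJ)/ma-def2-SVP (with p functions on hydrogen) in a conductor-like polarizable continuum model of water.

One thing remains: where does the step end? The isocyanate and the carboxylate ion finish with a -26.2 kcal/mol reaction energy between the separate, relaxed molecules of the two sides, in electronic energy at ωB97M-V/def2-TZVP//B3LYP-D3(BJ)/ma-def2-SVP (with p functions on hydrogen) in a conductor-like polarizable continuum model of water.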